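The bonds to be made and broken are named by the atom labels of the reaction as drawn: `C[C@@:8]1(c2ccc(C#N)cc2)[CH2:7][C:3](=O)[O:5]1>>C[C:8](c1ccc(C#N)cc1)=[CH2:7].O=[C:3]=[O:5]`. The step drawn here, read from left to right, is a loss of carbon dioxide from a beta-lactone ([2+2] cycloreversion to an alkene). The reactant has one four-membered ring, built from one oxygen atom and three carbon atoms. Its members in sequence are C8, C7, C3 and O5. C3 is the carbonyl carbon of this ring: it carries an exocyclic oxygen by a double bond and is singly bonded to the ring oxygen O5 and to the methylene carbon C7. C7 bears two hydrogens and is joined to C8. C8 is a quaternary carbon with four different substituents: the ring oxygen O5, the methylene carbon C7, a methyl group and a benzene ring. That benzene ring carries a cyano group para to C8. The drawing gives C8 a defined configuration. Two bonds break in this step: C7-C3, between the methylene carbon and the carbonyl carbon, and C8-O5, between the quaternary carbon and the ring oxygen. These two bonds are opposite sides of the ring and share no atom. On the two remaining sides, C7-C8 rises to a double bond and O5-C3 rises to a double bond. The four-membered ring is absent from both products. In the alkene `[CH2:7]=[C:8](C)c1ccc(C#N)cc1`, the new double bond joins C8, which now bears the methyl group and the benzene ring, to C7, a methylene end, and the drawing has no stereocentre. In `O=[C:3]=[O:5]`, C3 now bears O5 and the exocyclic oxygen, each by a double bond. Both barriers count from the reactant at its lowest located minimum, at B3LYP-D3(BJ)/def2-SVP, with geometries and harmonic frequencies of that level, as an ideal gas at 298.15 K and 1 atm; in this class one molecule passes through the saddle point. A Gibbs free energy of activation adds to the electronic barrier the changes in zero-point energy, thermal enthalpy and, times minus the temperature, entropy. In electronic energy 33.2 kcal/mol, in free energy 30.2 kcal/mol: this reaction's correction comes to -3.0 kcal/mol. One molecule keeps its translation and nearly all its rotation: the entropy term alone comes to -1.0 kcal/mol. In the 170 reactions counted for this class the median correction is -2.9 kcal/mol, four in five from -3.4 kcal/mol to -2.3 kcal/mol; here it lies inside that range. For a further reaction of the class: its electronic barrier less 2.9 kcal/mol, margin 0.6 kcal/mol: enough in at least four of five counted reactions. Here: 33.2 kcal/mol less 2.9 kcal/mol leaves 30.3 kcal/mol, against 30.2 kcal/mol computed: 0.1 kcal/mol apart, inside the margin.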